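`C[Si](C)(C)C[NH2+:5][BH3-:7].FC[CH:1]=[O:4]`

The nitrogen N5 carries a trimethylsilylmethyl group, two hydrogens, one of them H5, and the boron B7, and it bears the formal positive charge. A methylene carbon separates the silicon from N5. B7 carries three hydrogens, one of them H7, and bears the formal negative charge. The second partner is an aldehyde: its carbon C1 carries one hydrogen and a fluoromethyl group and is doubly bonded to the oxygen O4, which carries no hydrogen. The fluorine stands on the carbon next to C1. The reaction as drawn is `C[Si](C)(C)C[NH2+:5][BH3-:7].FC[CH:1]=[O:4]>>C[Si](C)(C)C[NH:5][BH2:7].FC[CH2:1][OH:4]`. As drawn, from left to right, this step is a transfer of two hydrogens from an amine borane to a carbonyl group.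

Reading the two sides against each other, H5 moves from N5 to O4, and H7 moves from B7 to C1. H5-O4 and H7-C1 form, H5-N5 and B7-H7 break, and C1-O4 drops to a single bond. The drawn boron product keeps N5 joined to B7, with one hydrogen on N5 and two on B7. The other product carries the former H7 on C1 and the former H5 on O4, and its fluoromethyl group stays in place. The structures say which atoms move. They leave open where the transition state lies, how high it stands, and how the two bonds at H5 change relative to each other.

What follows is electronic energy at B3LYP-D3(BJ)/def2-SVP in the gas phase, with each barrier counted from the complex of the two partners, wherever nothing else is named. Throughout, charges are IAO charges and bond orders are Wiberg bond orders in the IAO basis. On the bonds to H7 and H5, the point at 26% of the stretch of the path in which the bonds change has an electronic energy at B3LYP-D3(BJ)/def2-SVP in the gas phase of 5.5 kcal/mol above the complex of the two partners, with 1.62 Å for H5-O4 (bond order 0.13), 1.67 Å for H7-C1 (0.20), 1.05 Å for H5-N5 (0.77), 1.27 Å for B7-H7 (0.74).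

Where does the transition state lie? The transition state is reached at 41% of the stretch of the path in which the bonds change. How high does the path climb to reach it? The calculation gives a barrier of 6.5 kcal/mol at B3LYP-D3(BJ)/def2-SVP in the gas phase, in electronic energy, above the complex of the two partners. Beside it stands a barrier of 11.4 kcal/mol at ωB97M-V/def2-TZVP//B3LYP-D3(BJ)/def2-SVP in the gas phase, in electronic energy, above the complex of the two partners. How far have the changing bonds come at that summit? The four forming and breaking bonds have made 34% of their change in bond order at the transition state, on average: by that measure (under 40% early, over 60% late) it is early; where it lies on the way, in per cent of the stretch, is another measure.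

Do H5-O4 and H5-N5 change together or one after the other? Along the path H5-O4 and H5-N5 change together. In detail, H5-O4 is half changed at 51% of the stretch of the path in which the bonds change, and H5-N5 is half changed at 51% of that stretch. At H7, B7-H7 is half changed at 43% of that stretch, and H7-C1 is half changed at 44% of that stretch. The path has a single stage.

Back at the bonds to H7 and H5, the point at 75% of the stretch of the path in which the bonds change has an electronic energy at B3LYP-D3(BJ)/def2-SVP in the gas phase of 10.1 kcal/mol below the complex of the two partners, with 0.99 Å for H5-O4 (bond order 0.74), 1.12 Å for H7-C1 (0.83), 1.67 Å for H5-N5 (0.13), 1.76 Å for B7-H7 (0.11). From the point at 75% of that stretch the energy has 10.5 kcal/mol yet to fall to the minimum at the product end of the path. The step as a whole has a -20.6 kcal/mol reaction energy at B3LYP-D3(BJ)/def2-SVP in the gas phase, in electronic energy, between the minima at the two ends of the path.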